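Note to self, reacting atoms as drawn in `C1CC[CH:5]=[C:2]([CH:8]=[CH2:3])C1.[CH2:7]=[S:4]>>C1CC[C@@H:5]2[C:2](=[CH:8][CH2:3][CH2:7][S:4]2)C1`: C3 is the methylene end of a vinyl group, that group sits on C2, and C5 carries one hydrogen and a ring methylene.

As drawn, from left to right, this step is a hetero-Diels-Alder reaction of a diene with a thiocarbonyl compound.

The diene is a cyclohexene with the vinyl group on one alkene carbon; its two double bonds are C2-C5 and C3-C8, joined through C8-C2. C2 carries no hydrogen and C8 carries one. The partner is thioformaldehyde: C7 carries two hydrogens and is double-bonded to S4. The product side holds one molecule, a bicyclic thioether of two six-membered rings sharing one carbon-carbon bond. C3-C7 is a new bond. C5-S4 is a new bond too, and it closes the sulfur ring through C5, C2, C8, C3, C7 and S4. C7-S4 drops to a single bond, C2-C5 drops to a single bond and C3-C8 drops to a single bond. C8-C2 rises to a double bond, the one alkene of the product. C3 and C7 are now adjacent methylenes. C5 is a stereocentre bearing hydrogen, S4, C2 and the ring methylene, drawn as one configuration.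

Each reaction energy is taken between the separate, relaxed molecules of the two sides; the two levels differ in how the energy is computed, not in the structures: the geometries are those of B3LYP-D3(BJ)/def2-SVP; the comparison is of electronic energies in the gas phase.

From M06-2X/def2-TZVP to ωB97M-V/def2-TZVP this step's reaction energy goes from -46.2 kcal/mol to -47.6 kcal/mol: a shift of -1.4 kcal/mol.

In this class, with 160 steps counted, the median shift is -2.8 kcal/mol, with eight of ten between -4.3 kcal/mol and -1.4 kcal/mol; this step is among those counted and lies at the upper end of that span.

On a further step of the class, its reaction energy at M06-2X/def2-TZVP less 2.8 kcal/mol stands for the one at ωB97M-V/def2-TZVP; 1.5 kcal/mol is the margin (how far that span reaches from its median); it is the shift's spread that the margin measures: how near either level comes to the true value is another matter; the margin, 1.5 kcal/mol, is more than half of the median's 2.8 kcal/mol: the rule tells which way the reaction energy shifts rather than by how much.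

This step by the rule: -46.2 kcal/mol less 2.8 kcal/mol comes to -49.0 kcal/mol; the calculation at ωB97M-V/def2-TZVP has -47.6 kcal/mol; the difference, 1.4 kcal/mol, is inside the margin; without the median shift the gap is the same, 1.4 kcal/mol.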